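Compound P, `C(=O)(C[C@H]1CC2(C[CH2:4][N:5]([C:1]([c:3]3oc([N+]([O-])=O)cc3)=[O:6])[CH2:2]C2)OCC1)NC`, starts at a methyl amide side chain, whose methylene joins a tetrahydropyran ring. That ring shares its spiro carbon with a piperidine ring, and the path through the piperidine reaches N5, flanked by the ring methylenes C2 and C4. N5 carries C1, which bears O6 and, through C3, a furan ring with a nitro group on its opposite side. Compound Q, `c1c(C(O)(C(F)(F)F)C(F)(F)F)cc2c(c1)N(S(=O)(=O)c1ccc(cc1)F)C[C@H](S2)C[C:10](=[O:11])[N:7]1[CH2:9]C([CH2:8]1)O`, starts at a fluorophenyl sulfonyl group on the nitrogen of a dihydrobenzothiazine, whose benzene ring carries a carbinol bearing trifluoromethyl groups. From the ring carbon beside sulfur, a methylene leads to C10, which bears O11 and joins N7 of a hydroxyazetidine, with C8 and C9 as the ring methylenes on N7. In each the step is a rotation about the carbon-nitrogen bond in a tertiary amide. Each axis joins a carbonyl carbon to a ring nitrogen with ring methylenes on both flanks, but the nitrogen lies in a piperidine in compound P and in an azetidine in compound Q, and C1 holds an aromatic furan carbon where C10 holds a methylene. Both energies and geometries are those of a neural network potential named OrbMol v2. Before the turn C2 of compound P stands on the side of O6, and after the turn C4 does. The group joined through C1-C3 of compound P turns as well. At the saddle point C1-N5 of compound P comes to 1.43 Å; it is 1.36 Å before the turn and 1.36 Å after the turn. The measure is gas-phase electronic energy, from the first minimum. The turn requires a climb of 10.9 kcal/mol to the saddle point for compound P. A single starting conformer stands behind each barrier. End minus start of compound P is 0.0 kcal/mol, too little to call one the lower. OrbMol v2 was built to copy ωB97M-V/def2-TZVPD. C8 and C9 of compound Q trade places: C8 is on the side of O11 before the turn, C9 after the turn. At the transition state C10-N7 of compound Q comes to 1.43 Å; it is 1.35 Å before the turn and 1.35 Å after the turn. Here the turn meets a barrier of 16.4 kcal/mol for compound Q. One way over the top was computed in each molecule, and more may exist. End minus start of compound Q is 0.3 kcal/mol, too little to call one the lower. Compound P passes over a barrier 5.5 kcal/mol lower than that of compound Q. Between the drawings, the ring at nitrogen and the group on the carbonyl carbon both change. These are different molecules, so a gap in barrier need not come from the axis alone.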